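`CS(=O)(=O)[N:1]=[N+:8]=[N-:2].C/[CH:7]=[CH:9]\CC#N`

Both reactions start from the same sulfonyl azide, `CS(=O)(=O)[N:1]=[N+:8]=[N-:2]`, and both join it to a carbon-carbon double bond that carries a methyl group on C7. Both draw the same bonds: N1-C9 and N2-C7 form, and N1, N8, N2, C7 and C9 end up in a ring of five atoms. The cyanomethyl member is drawn as `CS(=O)(=O)[N:1]=[N+:8]=[N-:2].C/[CH:7]=[CH:9]\CC#N>>CS(=O)(=O)[N:1]1[N:8]=[N:2][C@H:7](C)[C@@H:9]1CC#N`; the trifluoromethoxy member is drawn as `CS(=O)(=O)[N:1]=[N+:8]=[N-:2].C/[CH:7]=[CH:9]\OC(F)(F)F>>CS(=O)(=O)[N:1]1[N:8]=[N:2][C@@H:7](C)[C@H:9]1OC(F)(F)F`.

One thing differs: the group on C9, joined through carbon in the one member and through oxygen in the other. That carbon gains a bond in the step, and the change sits on this reacting atom itself. What has to be known? Does the exchange touch the barrier at all, and by how much? If it does, does the bond at C9 register it, or the bond at C7?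

Energies need a convention before they mean anything: what follows is electronic energy at ωB97M-V/def2-TZVP on geometries from B3LYP-D3(BJ)/def2-SVP in the gas phase, with each barrier counted from the separated molecules, wherever nothing else is named. For the barrier itself, from the cyanomethyl member to the trifluoromethoxy member the barrier in electronic energy above the separated molecules at ωB97M-V/def2-TZVP//B3LYP-D3(BJ)/def2-SVP in the gas phase goes up by 5.7 kcal/mol, from 17.5 kcal/mol to 23.2 kcal/mol.

Where in the structure does that difference show? The transition states have to be examined bond by bond, and here bond orders are Wiberg bond orders in the IAO basis, at B3LYP-D3(BJ)/def2-SVP. The group sits on C9. The bond to examine next is N1-C9. How long is it in each member? N1-C9 at the transition state of the cyanomethyl member, 2.17 Å, is shorter than that bond at the transition state of the trifluoromethoxy member, 2.22 Å. Has it come any further in bond order? The share of its change in bond order that N1-C9 has made at the transition state of the cyanomethyl member, 30%, and that at the transition state of the trifluoromethoxy member, 29%, are about the same.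

Then comes N2-C7, the bond at the neighbouring carbon. What is its length in each member? N2-C7 at the transition state of the trifluoromethoxy member, 2.01 Å, is shorter than that bond at the transition state of the cyanomethyl member, 2.12 Å. And its share of the change in bond order? The share of its change in bond order that N2-C7 has made at the transition state of the cyanomethyl member, 38%, is smaller than that at the transition state of the trifluoromethoxy member, 44%.

A sceptic also wants the two bonds compared inside each member. N1-C9 at the transition state of the cyanomethyl member, 2.17 Å, is longer than N2-C7, 2.12 Å, and N1-C9 at the transition state of the trifluoromethoxy member, 2.22 Å, is longer than N2-C7, 2.01 Å. At the transition state of the trifluoromethoxy member, N1-C9 is less advanced than N2-C7.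

Where on the path do these structures lie? The transition state is early in both members. Where does the step end in each member? In the calculation, the reaction energy in electronic energy between the separate, relaxed molecules of the two sides at ωB97M-V/def2-TZVP//B3LYP-D3(BJ)/def2-SVP in the gas phase for the cyanomethyl member, -31.6 kcal/mol, and that for the trifluoromethoxy member, -32.2 kcal/mol, are about the same.

Which way does the barrier go with the N2-C7 distance at the transition state?

In this pair the lower barrier in electronic energy above the separated molecules at ωB97M-V/def2-TZVP//B3LYP-D3(BJ)/def2-SVP in the gas phase goes with the longer N2-C7 distance at the transition state.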